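`COC(=O)[C@:4]12[C@@H](C)[C@H](SC)[C@H:6]([CH:3]=[CH:9]1)[O:2][C:7]2=O`

Let us start with what stands on the board. C4 is a ring carbon with no hydrogen: it carries the ester group and is bonded to C7, the carbonyl carbon of the lactone bridge. C6 holds the other end of that bridge through O2. The ring carbon next to C4 bears a methyl group, and the ring carbon next to C6 bears the thioether group. C9 and C3 sit between C4 and C6, joined by a double bond.

Here is the step as we draw it: `COC(=O)[C@:4]12[C@@H](C)[C@H](SC)[C@H:6]([CH:3]=[CH:9]1)[O:2][C:7]2=O>>COC(=O)[C:4]1=[CH:9][CH:3]=[CH:6][C@@H](SC)[C@@H]1C.O=[C:7]=[O:2]`. The step drawn here, read from left to right, is a retro-Diels-Alder loss of carbon dioxide from the bicyclic adduct of a 2-pyrone and an alkene.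

Reading the drawing, we see that C4-C7 and C6-O2 break, and C7 leaves with O2 as carbon dioxide. In the ring, C4-C9 rises to a double bond, C3-C6 rises to a double bond, and C9-C3 drops to a single bond, while in the departing carbon dioxide C7-O2 rises to a double bond.

How high should this climb be, and how far down should it lead? The forecaster reasoned that the ester carbonyl should stabilise the double-bond character developing at C4. The forecaster reasoned that the loss of such a stable molecule should make the step clearly downhill. It thought the release of the bicyclic framework and the new conjugated diene would add to that. The forecaster guessed one figure for the barrier and one for the reaction energy from such lactone extrusions.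

Now we need an energy scale. Unless something else is named, an energy here is an electronic energy at ωB97M-V/def2-TZVP on geometries from B3LYP-D3(BJ)/def2-SVP in the gas phase, and a barrier is counted from the reactant at its lowest located minimum. At the transition state, with the ester carbonyl s-trans to the forming C4-C9 double bond, the calculation finds a barrier of 33.9 kcal/mol in electronic energy above the reactant at its lowest located minimum at ωB97M-V/def2-TZVP//B3LYP-D3(BJ)/def2-SVP in the gas phase. On the height of the climb, the blind forecast of 31.0 kcal/mol for the barrier in electronic energy above the reactant at its lowest located minimum at ωB97M-V/def2-TZVP//B3LYP-D3(BJ)/def2-SVP in the gas phase came out 2.9 kcal/mol too low.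

Let us walk along the kinds of energy. The first rung holds a barrier of 31.7 kcal/mol in electronic energy with zero-point energy above the reactant at its lowest located minimum at ωB97M-V/def2-TZVP//B3LYP-D3(BJ)/def2-SVP in the gas phase. On the next rung we write a barrier of 32.0 kcal/mol in enthalpy above the reactant at its lowest located minimum at ωB97M-V/def2-TZVP//B3LYP-D3(BJ)/def2-SVP in the gas phase. Then we reach a barrier of 31.6 kcal/mol in free energy (harmonic, 1 atm) above the reactant at its lowest located minimum at ωB97M-V/def2-TZVP//B3LYP-D3(BJ)/def2-SVP in the gas phase.

The treatment of low modes after Grimme gives each vibration an entropy between that of a harmonic oscillator and that of a free rotor, closer to the rotor the softer the vibration, while zero-point energy and enthalpy stay harmonic. With it the board carries a barrier of 31.5 kcal/mol in free energy (low modes after Grimme, 1 atm) above the reactant at its lowest located minimum at ωB97M-V/def2-TZVP//B3LYP-D3(BJ)/def2-SVP in the gas phase.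

We turn to the standard state and write a barrier of 31.6 kcal/mol in free energy (harmonic, 1 M) above the reactant at its lowest located minimum at ωB97M-V/def2-TZVP//B3LYP-D3(BJ)/def2-SVP in the gas phase. The same change on the Grimme line brings us to a barrier of 31.5 kcal/mol in free energy (low modes after Grimme, 1 M) above the reactant at its lowest located minimum at ωB97M-V/def2-TZVP//B3LYP-D3(BJ)/def2-SVP in the gas phase.

Where does the step lead? The path closes with a reaction energy of -14.5 kcal/mol in electronic energy between the minima at the two ends of the path at ωB97M-V/def2-TZVP//B3LYP-D3(BJ)/def2-SVP in the gas phase. The geometry method alone has a reaction energy of -19.8 kcal/mol in electronic energy between the minima at the two ends of the path at B3LYP-D3(BJ)/def2-SVP in the gas phase. We also note a reaction energy of -9.6 kcal/mol in electronic energy between the separate, relaxed molecules of the two sides at ωB97M-V/def2-TZVP//B3LYP-D3(BJ)/def2-SVP in the gas phase. The blind forecast of -15.0 kcal/mol for the reaction energy in electronic energy between the separate, relaxed molecules of the two sides at ωB97M-V/def2-TZVP//B3LYP-D3(BJ)/def2-SVP in the gas phase came out 5.4 kcal/mol too low.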